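`COC(=O)[C@H:5](F)[CH2:8][O:1][CH:9]=[O:3]`

A: C5 carries a fluorine, a methyl ester group and H5, and its neighbour is the methylene carbon C8. C8 carries O1, which is bonded to the formyl carbon C9, and C9 bears the carbonyl oxygen O3.

B: Write the reaction out.

A: As drawn it is `COC(=O)[C@H:5](F)[CH2:8][O:1][CH:9]=[O:3]>>COC(=O)[C:5](F)=[CH2:8].[O:1]=[CH:9][OH:3]`. As drawn, from left to right, this step is an ester pyrolysis (syn elimination of an acid from a carboxylic or carbonic ester).

B: Which bonds are involved?

A: H5 passes from C5 to O3. H5-O3 forms, while H5-C5 and C8-O1 break. C5-C8 rises to a double bond, as does O1-C9, and C9-O3 drops to a single bond. At the transition state the reacting atoms form a ring of six atoms.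

B: What would one expect from the structures alone?

A: The forecaster reasoned that the ester group and the fluorine would make H5 acidic and push the hydrogen transfer forward. It expected H5-O3 to change ahead of C8-O1, since the same groups should make it harder for C8 to carry positive charge. The forecaster argued that conjugation in the new alkene would offset part of the bond-breaking cost, so the barrier should lie somewhat below an unactivated value. The transition state should sit near the middle of the path. The whole motion should run in a single stage with no intermediate.

B: What does the calculation rest on?

A: The level is B3LYP-D3(BJ)/def2-SVP in the gas phase, the energies are given in electronic energy and a barrier is counted from the minimum at the reactant end of the path, unless something else is named. Also, bond orders are Wiberg bond orders in the IAO basis.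

B: Where do H5-O3, H5-C5 and C8-O1 stand near the start of the stretch?

A: At 4% of the stretch of the path in which the bonds change, the electronic energy at B3LYP-D3(BJ)/def2-SVP in the gas phase is 12.0 kcal/mol above the minimum at the reactant end of the path, with H5-O3 at 1.77 Å (bond order 0.06), H5-C5 at 1.09 Å (0.84), C8-O1 at 1.45 Å (0.91).

B: Where does the transition state lie?

A: The transition state lies at 64% of the stretch of the path in which the bonds change.

B: And H5-O3, H5-C5 and C8-O1 at that point?

A: At 64% of the stretch of the path in which the bonds change, the electronic energy at B3LYP-D3(BJ)/def2-SVP in the gas phase is 45.1 kcal/mol above the minimum at the reactant end of the path, with H5-O3 at 1.17 Å (bond order 0.48), H5-C5 at 1.46 Å (0.33), C8-O1 at 1.81 Å (0.50). For the location of the saddle point, the blind forecast that the transition state would be central holds: at the transition state the three forming and breaking bonds stand, on average, at 58% of their change in bond order; under 40% counts as early and over 60% as late, so it is central; the per cent of the stretch measures something else, the place on the way.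

B: How high is that saddle point?

A: The calculation gives a 49.2 kcal/mol barrier in electronic energy above the minimum at the reactant end of the path at ωB97M-V/def2-TZVP//B3LYP-D3(BJ)/def2-SVP in the gas phase, and beside it stands a 45.1 kcal/mol barrier in electronic energy above the minimum at the reactant end of the path at B3LYP-D3(BJ)/def2-SVP in the gas phase. The blind forecast of 44.0 kcal/mol for the barrier in electronic energy above the minimum at the reactant end of the path at B3LYP-D3(BJ)/def2-SVP in the gas phase turned out 1.1 kcal/mol too low, which counts as a hit.

B: How do H5-O3 and C8-O1 pace each other along the stretch?

A: H5-O3 reaches half of its change at 60% of the stretch of the path in which the bonds change, and C8-O1 reaches half of its change at 65% of that stretch. The blind forecast that H5-O3 would change before C8-O1 along the path stays open: the calculation does not settle it. As for the shape of the change, the forecast that the path would run in one stage holds: along the path the bonds change in one stage.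

B: Where do H5-C5 and C8-O1 stand at the far side of the stretch?

A: At 99% of the stretch of the path in which the bonds change, the electronic energy at B3LYP-D3(BJ)/def2-SVP in the gas phase is 30.0 kcal/mol above the minimum at the reactant end of the path, with H5-O3 at 0.98 Å (bond order 0.76), H5-C5 at 1.86 Å (0.06), C8-O1 at 2.10 Å (0.13). From the point at 99% of that stretch the energy has 29.6 kcal/mol yet to fall to the minimum at the product end of the path. The whole step carries a 0.4 kcal/mol reaction energy in electronic energy between the minima at the two ends of the path at B3LYP-D3(BJ)/def2-SVP in the gas phase.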